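At the reactant end of the path, before any bond has started to change, there is one neutral molecule, `Cn1nnc(-c2ccc(Oc3ccccc3)o2)n1`. Written with labels on the reacting atoms, the step is `C[n:8]1[n:9][n:4][c:7](-c2ccc(Oc3ccccc3)o2)[n:2]1>>C[N-:8][N+:2]#[C:7]c1ccc(Oc2ccccc2)o1.[N:9]#[N:4]`. As drawn, from left to right, this step is a loss of dinitrogen from a 2,5-disubstituted tetrazole to a nitrile imine.

I read the left-hand structure the way I read any substrate, walking round the ring. It has five atoms, one carbon and four nitrogens, in the order N8, N9, N4, C7, N2, and N2 closes back onto N8. The methyl group is on N8. The one ring carbon, C7, carries the other substituent, a furan ring joined through a furan carbon next to the furan oxygen. The other carbon next to that oxygen carries a phenoxy group. The three remaining ring nitrogens, N9, N4 and N2, carry no substituent at all. N9 and N4 are neighbours. N9 is bonded to N8 and N4 is bonded to C7, while N2 lies between C7 and N8.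

Now the right-hand side, which has two products. One is dinitrogen, `[N:9]#[N:4]`, made of N9 and N4. The other, `C[N-:8][N+:2]#[C:7]c1ccc(Oc2ccccc2)o1`, keeps everything else: the methyl group, N8, N2, C7, the furan ring and the phenoxy group. In it N8 is drawn with a negative formal charge and still carries the methyl group, N2 is drawn with a positive formal charge, and C7 still carries the furan ring.

To get from left to right, two ring bonds must break: C7-N4 and N8-N9. So one breaking bond ends at the carbon that bears the furan ring, and the other ends at the nitrogen that bears the methyl group. These two bonds flank the N9-N4 pair, so breaking both cuts that pair out of the ring as one unit. The step joins no two atoms that were apart on the left. N9-N4 stays and is drawn as a triple bond in dinitrogen. C7-N2 stays and is drawn as a triple bond in the open chain. N2 stays joined to N8, and the two charged nitrogens are neighbours in the product. The five ring atoms end as a two-atom molecule and a three-atom chain of C7, N2 and N8. No bond in the furan ring, the phenoxy group or the methyl group changes as drawn.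

At B3LYP-D3(BJ)/def2-SVP in the gas phase: electronic energies, counted from the minimum at the reactant end of the path; a bond's progress is the share made of its change in Wiberg bond order between the path's two ends. This step's barrier is 43.5 kcal/mol and its reaction energy +21.0 kcal/mol. At the saddle point C7-N4 measures 1.80 Å (bond order 0.54) and N8-N9 measures 2.08 Å (bond order 0.38). 65%: so far, on the mean, the two breaking bonds have come at the saddle point; over 256 steps of the class, computed alike, the median is 68%, and the middle eight tenths run from 67% to 70%: this step lies under the lower end of that span. Of these steps the half with a reaction energy of +19.1 kcal/mol or under has its saddle points at a median of 68%, the other half at 68%: within a point of each other: in this class the two halves do not part; this step is of the more uphill half. Three classes, computed alike and ordered by their median reaction energies, each with that median and, behind it, the median of how far the bonds have come at its saddle points: 112 steps of the kind an addition of a singlet carbene to an alkyne (a cyclopropene forms): -65.7 kcal/mol, 25%; 39 steps of the kind a 1,4-shift of a hydrogen from the syn alkyl group of a carbonyl oxide to its end oxygen: -17.0 kcal/mol, 43%; this step's own class, 256 steps: +19.1 kcal/mol, 68%. A next step of this step's class has 2 points to allow for around the class's median: eight of ten or more of its steps keep within that.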